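Note to self: read the groups on the reacting atoms, then walk the path. One partner is `C[N+:9](=[CH2:3])[N-:1]C(=O)C(F)(F)F`. N9 carries the formal positive charge, a methyl group and a double bond to the methylene end C3. Next to it sits N1, with the formal negative charge and a trifluoroacetyl group, so the carbonyl stands directly on that nitrogen. The other partner is `C/[CH:6]=[CH:2]\CC#N`. Its double bond joins C6, which bears a methyl group, to C2, which bears a cyanomethyl group, and the two substituents are cis as drawn. The product is `C[N:9]1[CH2:3][C@H:2](CC#N)[C@H:6](C)[N:1]1C(=O)C(F)(F)F`, and it holds a five-membered ring with the two nitrogens side by side.

The step drawn here, read from left to right, is a 1,3-dipolar cycloaddition of an azomethine imine to an alkene.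

Reading the labels across the arrow: C3 ends up joined to C2, the carbon with the cyanomethyl group, and N1 ends up joined to C6, the carbon with the methyl group. So C3-C2 forms and N1-C6 forms. C3-N9 drops to a single bond, and C2-C6 drops to a single bond. The bond between the two nitrogens stays in place, and the trifluoroacetyl group stays on N1. The transition state here has the exo shape, with the methyl group on the alkene as reference.

For the numbers, energies are given in electronic energy at B3LYP-D3(BJ)/def2-SVP in the gas phase and a barrier is counted from the complex of the two partners, unless something else is named. For the bonds, charges are IAO charges and bond orders are Wiberg bond orders in the IAO basis.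

Start with C3-C2 and N1-C6: at 26% of the stretch of the path in which the bonds change, the electronic energy at B3LYP-D3(BJ)/def2-SVP in the gas phase is 10.5 kcal/mol above the complex of the two partners, with C3-C2 at 2.43 Å (bond order 0.17), N1-C6 at 2.48 Å (0.12).

Where does the transition state lie? The transition state is reached at 43% of the stretch of the path in which the bonds change.

And how high does it stand? That saddle point costs a barrier of 12.6 kcal/mol in electronic energy above the complex of the two partners at B3LYP-D3(BJ)/def2-SVP in the gas phase. Beside it, the calculation has a barrier of 16.5 kcal/mol in electronic energy above the complex of the two partners at ωB97M-V/def2-TZVP//B3LYP-D3(BJ)/def2-SVP in the gas phase.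

How far have the two forming bonds come there? The two forming bonds have made 33% of their change in bond order at the transition state, on average: by that measure (under 40% early, over 60% late) it is early; where it lies on the way, in per cent of the stretch, is another measure. The path has a single stage.

Now back to C3-C2 and N1-C6: at 99% of the stretch of the path in which the bonds change, the electronic energy at B3LYP-D3(BJ)/def2-SVP in the gas phase is 19.7 kcal/mol below the complex of the two partners, with C3-C2 at 1.54 Å (bond order 0.97), N1-C6 at 1.64 Å (0.86).

The point at 99% of that stretch is not the path's end: its energy stands 11.3 kcal/mol above the minimum at the product end of the path. The step carries a -31.0 kcal/mol reaction energy in electronic energy between the minima at the two ends of the path at B3LYP-D3(BJ)/def2-SVP in the gas phase.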